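Which bonds change in `CC[N+:5](=[CH2:7])[O-:3].C/[CH:9]=[N:6]/C>>CC[N:5]1[CH2:7][C@@H:9](C)[N:6](C)[O:3]1`, and what barrier does the calculation give for this step? On the left, N5 bears an ethyl group and a formal positive charge and is doubly bonded to C7, an unsubstituted methylene end, while O3, singly bonded to N5, bears a formal negative charge. In the partner, C9 bears a methyl group and a hydrogen and is doubly bonded to N6, which bears a methyl group. As drawn, from left to right, this step is a 1,3-dipolar cycloaddition of a nitrone to an imine. This way round is one of two ways in which these two partners could add; calculation alone does not settle which way such partners take in an experiment. Two bonds form: C7-C9 joins the methylene end of the nitrone to the imine carbon, and O3-N6 joins the nitrone oxygen to the imine nitrogen. C7-N5 drops to a single bond, and C9-N6 drops to a single bond. The product carries no formal charges, and its five-membered ring runs N5, C7, C9, N6, O3. C9 is a stereocentre there, drawn with a defined configuration. At the saddle point the reacting atoms form a ring of five atoms in the endo arrangement. Every barrier is taken from the separated molecules; the level is B3LYP-D3(BJ)/def2-SVP throughout, and the kind of energy is electronic; every structure stays as optimised in the gas phase; a solvent model changes the energy alone. From the gas phase to a conductor-like polarizable continuum model of toluene this step's barrier goes from 17.3 kcal/mol to 18.4 kcal/mol; the shift with the change of medium is +1.1 kcal/mol. Looking at all 63 counted steps of this class, this change of medium moves the barrier by +1.9 kcal/mol in the median; +1.2 kcal/mol to +2.5 kcal/mol covers eight of ten steps; this step, itself not counted, lies below that span; this step carries the note above, and most steps with such a note were left out of such counts. Where a further step of this class comes in, add 1.9 kcal/mol to the value in the gas phase, and the result estimates that step's barrier in the conductor-like model of toluene; the margin that goes with the estimate is 0.7 kcal/mol, the farthest that the span runs from its median; what the margin covers is the shift's spread among the counted steps, not a model's error. Carried out on this step, the rule gives 17.3 kcal/mol plus 1.9 kcal/mol, that is 19.2 kcal/mol, beside 18.4 kcal/mol computed in the conductor-like model of toluene; the two lie 0.8 kcal/mol apart, outside the margin; without the 1.9 kcal/mol of the rule the gap is 1.1 kcal/mol.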